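A forecaster working blind could see the drawn structures of both molecules, the bonds that change, the level and the medium, and it could see no number of the calculation: no energy, no length, no charge. As drawn, from left to right, this step is a transfer of two hydrogens from an amine borane to a carbonyl group. Partner A is `[BH3-:3][NH3+:9]`, which bears N9, B3, H3 and H9, and partner B is `[O:8]=[CH:4]Cc1ccco1`, which bears C4 and O8. In partner A, a single bond joins B3 and N9, and each of these atoms carries three hydrogens, among them H3 on B3 and H9 on N9. As drawn, B3 bears a formal negative charge and N9 a formal positive one, and the molecule is neutral overall. In partner B, C4 carries one hydrogen and a double bond to O8, and a methylene group links C4 to a furan ring. Reading the drawn reaction, H3 moves from B3 to C4, and H9 moves from N9 to O8. Two bonds form, H3-C4 and H9-O8, and two break, B3-H3 and H9-N9. C4-O8 drops to a single bond. The products are an alcohol that keeps the furan ring and the methylene group, and a molecule in which B3 and N9 each retain two hydrogens.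

The forecaster reasoned that mild withdrawal through the methylene group should make C4 slightly more electrophilic. It expected an aldehyde to be more electrophilic than a ketone, and it concluded that the barrier should sit at the lower end of what such transfers need. The forecaster pictured the transfer of H3 as the leading motion at the transition state, and it expected H3-C4 to stand around midway. The forecaster argued that O8 would become strongly basic only once negative charge built up on it, so that the transfer of H9 should lag. H9-N9 should therefore be only slightly stretched at that point, and H9-O8 should still be long. The forecaster judged that the uneven pace of the two transfers would still leave a central transition state.

The calculation locates a transition state with a single imaginary frequency of 696i cm-1. In that mode, H3-C4 makes up 41% of the stretching of the four forming and breaking bonds in the imaginary mode, and H9-O8 makes up 28% of the stretching of the four forming and breaking bonds in the imaginary mode. For the breaking bonds, B3-H3 makes up 17% of the stretching of the four forming and breaking bonds in the imaginary mode, and H9-N9 makes up 14% of the stretching of the four forming and breaking bonds in the imaginary mode.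

How high is the climb? The level is ωB97M-V/def2-TZVP//B3LYP-D3(BJ)/def2-SVP in the gas phase and the energies are given in electronic energy with zero-point energy, unless something else is named; a barrier is counted from the separated molecules. The step has a barrier of 11.2 kcal/mol in electronic energy with zero-point energy above the complex of the two partners at ωB97M-V/def2-TZVP//B3LYP-D3(BJ)/def2-SVP in the gas phase. The second count of the climb is a barrier of 1.9 kcal/mol in electronic energy with zero-point energy above the separated molecules at ωB97M-V/def2-TZVP//B3LYP-D3(BJ)/def2-SVP in the gas phase. The blind forecast of 22.0 kcal/mol for the barrier in electronic energy with zero-point energy above the separated molecules at ωB97M-V/def2-TZVP//B3LYP-D3(BJ)/def2-SVP in the gas phase came out 20.1 kcal/mol too high. For the step as a whole, the calculation gives a reaction energy in electronic energy with zero-point energy between the separate, relaxed molecules of the two sides at ωB97M-V/def2-TZVP//B3LYP-D3(BJ)/def2-SVP in the gas phase that comes to -23.8 kcal/mol. Reaching the transition state deforms both molecules, and the electronic distortion energy of partner A at B3LYP-D3(BJ)/def2-SVP in the gas phase, 18.6 kcal/mol, is larger than that of partner B, 15.1 kcal/mol. Beside that cost stands an electronic interaction energy of -38.4 kcal/mol between the two distorted partners at the transition state at B3LYP-D3(BJ)/def2-SVP in the gas phase. The frontier orbitals come next: the gap from the HOMO of partner A to the LUMO of partner B at B3LYP-D3(BJ)/def2-SVP, 6.4 eV, and the gap from the HOMO of partner B to the LUMO of partner A at B3LYP-D3(BJ)/def2-SVP, 6.3 eV, are about the same.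

Now the geometry of the transferring atoms. For the bond arriving at C4, the path ends with H3-C4 measuring 1.11 Å at the product end of the path, and the saddle point has H3-C4 measuring 1.39 Å at the transition state. The forecast of 1.50 Å for H3-C4 came out 0.11 Å too long. For the bond that H9 leaves at N9, the reactant end has H9-N9 measuring 1.03 Å at the reactant end of the path, and the saddle point has H9-N9 measuring 1.14 Å at the transition state. The forecast of 1.12 Å for H9-N9 came out 0.02 Å too short, which counts as a hit. The remaining two bonds at the saddle point show H9-O8 measuring 1.39 Å and B3-H3 measuring 1.37 Å.

How far has each bond come? Bond orders are Wiberg bond orders in the IAO basis and charges are IAO charges, at B3LYP-D3(BJ)/def2-SVP. Charge has moved between the molecules: partner A has given up 0.27 e of charge at the transition state, and partner B has taken up 0.27 e of charge at the transition state. The two bonds that only change order show C4-O8 with a bond order of 1.40 at the transition state and B3-N9 with a bond order of 0.91. For the bonds to H3, H3-C4 stands at 45% of its change in bond order, and B3-H3 stands at 47% of its change in bond order. For the bonds to H9, H9-O8 stands at 29% of its change in bond order, and H9-N9 stands at 28% of its change in bond order. The four forming and breaking bonds have made 37% of their change in bond order on average, with a synchronicity of 0.85 at the transition state. The blind forecast that the transition state would be central does not hold: this is an early transition state.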